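On seeing the structures, `C/[CH:9]=[CH:1]\OC(F)(F)F.Clc1ccc([C:3](=[O:6])[O:8][OH:4])cc1>>C[C@H:9]1[C@@H:1](OC(F)(F)F)[O:4]1.Clc1ccc([C:3]([OH:6])=[O:8])cc1`, the opening thought concerns O4, which stands bonded to O8 and H4 on the left of the arrow and in a ring with C1 and C9 on the right. The step drawn here, read from left to right, is an epoxidation of an alkene by a peracid (the Prilezhaev reaction). Partner A is `C/[CH:9]=[CH:1]\OC(F)(F)F`, which bears C1 and C9, and partner B is `[O:6]=[C:3]([O:8][OH:4])c1ccc(Cl)cc1`, which bears C3, O4, O6, H4 and O8. In partner A, C1 carries the trifluoromethoxy group and C9 carries the methyl group. In partner B, a chlorine sits on the ring para to the carbon that bears C3, and O8 links C3 to O4. On the product side, C1 and C9 keep their groups, and the carboxylic acid holds the former H4 on O6. The drawing asks for C9-O4, C1-O4 and H4-O6 to form, while O4-H4 and O4-O8 break. C9-C1 drops to a single bond, O8-C3 rises to a double bond, and C3-O6 drops to a single bond.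

The forecaster reasoned that the oxygen on C1 should make the double bond nucleophilic. It judged that the trifluoromethyl group on that oxygen would pull electron density away strongly, so the alkene should be much less activated than an ordinary alkyl vinyl ether. The methyl group on C9 should add only modest help. The chlorine on the ring of partner B was thought to make the peracid a slightly better electrophile. The forecaster reasoned that bringing two molecules together in a tight transition state would carry an entropic cost, and that this cost should raise the free-energy barrier above the electronic one. The forecaster expected positive charge to gather on C1. It reasoned that the electrophilic oxygen should therefore approach C9 more closely than C1. H4 should still sit essentially on O4 and should be stretched only slightly by its contact with O6. The forecaster reasoned that the transition state would be early, since the forming carbon-oxygen bonds would still be long and the proton would have hardly moved. Mainly the oxygen-oxygen bond should have lengthened by then.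

Energies need a convention: the level is ωB97M-V/def2-TZVP//B3LYP-D3(BJ)/def2-SVP in the gas phase, the energies are given in free energy (harmonic, 1 M) and a barrier is counted from the separated molecules, unless something else is named. How high is the step? In electronic energy the calculation has a barrier that comes to 11.8 kcal/mol in electronic energy above the separated molecules at B3LYP-D3(BJ)/def2-SVP in the gas phase. In free energy the step has a barrier that comes to 31.7 kcal/mol in free energy (harmonic, 1 M) above the separated molecules at ωB97M-V/def2-TZVP//B3LYP-D3(BJ)/def2-SVP in the gas phase. The blind forecast of 24.0 kcal/mol for the barrier in free energy (harmonic, 1 M) above the separated molecules at ωB97M-V/def2-TZVP//B3LYP-D3(BJ)/def2-SVP in the gas phase turned out 7.7 kcal/mol too low. Across the whole step stands a reaction energy that comes to -52.0 kcal/mol in free energy (harmonic, 1 M) between the separate, relaxed molecules of the two sides at ωB97M-V/def2-TZVP//B3LYP-D3(BJ)/def2-SVP in the gas phase.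

What does it cost to bring the partners into shape? The electronic distortion energy of partner B at B3LYP-D3(BJ)/def2-SVP in the gas phase, 27.1 kcal/mol, is larger than that of partner A, 2.0 kcal/mol. Against this cost stands an electronic interaction energy of -17.2 kcal/mol between the two distorted partners at the transition state at B3LYP-D3(BJ)/def2-SVP in the gas phase. The frontier orbitals come next: the gap from the HOMO of partner A to the LUMO of partner B at B3LYP-D3(BJ)/def2-SVP, 5.0 eV, is smaller than the gap from the HOMO of partner B to the LUMO of partner A at B3LYP-D3(BJ)/def2-SVP, 7.5 eV.

How do the atoms stand at the saddle point? The optimised structure places C9-O4 at 2.06 Å at the transition state. The forecast of 2.05 Å for C9-O4 turned out 0.01 Å too short, which counts as a hit. On the other alkene carbon, C1-O4 at the transition state, 2.10 Å, is longer than C9-O4, 2.06 Å. The bond from O4 to the proton runs from O4-H4 at 0.99 Å at the reactant end of the path to O4-H4 at 1.01 Å at the transition state. The forecast of 1.05 Å for O4-H4 turned out 0.04 Å too long, which counts as a hit. The oxygen-oxygen bond runs from O4-O8 at 1.42 Å at the reactant end of the path to O4-O8 at 1.83 Å at the transition state.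

The charges are IAO charges and the bond orders are of Wiberg's kind, in the IAO basis, at B3LYP-D3(BJ)/def2-SVP. Between the partners, partner A has given up 0.35 e of charge at the transition state, and partner B has taken up 0.35 e of charge at the transition state. At the carboxyl carbon there stand O8-C3 with a bond order of 1.31 at the transition state and C3-O6 with a bond order of 1.55. The alkene carbons show C9-C1 with a bond order of 1.47. The path has a single stage. How far have the bonds come? O4-O8 has made 47% of its change in bond order at the transition state, and C9-O4 has made 34% of its change in bond order. Likewise, C1-O4 has made 28% of its change in bond order. For the proton, O4-H4 has made 11% of its change in bond order, and H4-O6 has made 15% of its change in bond order. The several forming and breaking bonds have made 27% of their change in bond order on average. The blind forecast that the transition state would be early holds: this is an early transition state.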